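Let us put the four reactions on the board and begin with what sits on and next to the reacting atoms. The ethyl member is drawn as `c1ccc(O[C:6]([CH:9]=[C:4]=[O:1])=[O:2])cc1.CC[CH:7]=[O:8]>>CC[C@@H:7]1[O:2][C:6](Oc2ccccc2)=[CH:9][C:4](=[O:1])[O:8]1`, and all four members carry the same labels on the reacting atoms.

One partner is the same in every member: `c1ccc(O[C:6]([CH:9]=[C:4]=[O:1])=[O:2])cc1`. Reading along it, C4 carries O1 by a double bond and C9 by a second double bond. C9 bears one hydrogen and links to C6, and C6 carries O2 by a double bond and a phenoxy group by a single bond. So on this side the neighbours of the reacting atoms are identical throughout: one hydrogen on C9 and the phenoxy group on C6.

The other partner is an aldehyde, with C7 joined to O8 by a double bond, one hydrogen on C7, and one further group on C7. That group is what varies, and it stands directly on a reacting carbon. In our order the four aldehydes are `CCC=O`, `COCC=O`, `O=CC(F)(F)F` and `O=CC1CC1`.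

Now read outward from C7. In the ethyl member and the methoxymethyl member, the atom attached to C7 is a methylene carbon. The two part company at the next position, which holds a methyl carbon in the ethyl group and a methoxy oxygen in the methoxymethyl group. In the trifluoromethyl member, the attached carbon bears three fluorine atoms and no hydrogen. In the cyclopropyl member, the attached carbon bears one hydrogen and belongs to a ring. The ring of the cyclopropyl group has three carbon atoms. So the board holds one pair, ethyl and methoxymethyl, and two groups that stand each on their own.

What do all four do? Two bonds form, O2-C7 and C4-O8, and no bond breaks as drawn. O2-C6 drops to a single bond, C9-C4 drops to a single bond, and C7-O8 drops to a single bond, while C6-C9 rises to a double bond. The drawn product, `CC[C@H:7]1[O:8][C:4](=[O:1])[CH:9]=[C:6](Oc2ccccc2)[O:2]1`, holds a six-membered ring with two oxygen atoms and four carbon atoms. Going round it we meet C7, O2, C6, C9, C4 and O8, and then we are back at C7. C7 now stands between two ring oxygens and bears its hydrogen and the varied group. O1 stands outside the ring on C4, and the phenoxy group stands outside the ring on C6.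

That leaves three things open. How high is the barrier for each aldehyde? Does the energy of the whole reaction shift with the group on C7? And what do the two new bonds look like at the transition state?

We take the energies up with one convention in place: barriers are counted from the separated molecules; unless something else is named they are given in electronic energy, in the gas phase, at ωB97M-V/def2-TZVP//B3LYP-D3(BJ)/def2-SVP. For the pair that shares a methylene carbon on C7, the calculation finds that the barrier in electronic energy above the separated molecules at ωB97M-V/def2-TZVP//B3LYP-D3(BJ)/def2-SVP in the gas phase for the ethyl member, 3.5 kcal/mol, and that for the methoxymethyl member, 2.6 kcal/mol, are about the same. For the two remaining groups, the computed result is that the barrier in electronic energy above the separated molecules at ωB97M-V/def2-TZVP//B3LYP-D3(BJ)/def2-SVP in the gas phase for the trifluoromethyl member, 4.5 kcal/mol, is higher than that for the cyclopropyl member, 3.3 kcal/mol. Across the four aldehydes, the computed barriers cover a range of 1.9 kcal/mol between the lowest and the highest value of the barrier in electronic energy above the separated molecules at ωB97M-V/def2-TZVP//B3LYP-D3(BJ)/def2-SVP in the gas phase in the series.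

Which other quantity changes from member to member along with the barrier? We ask about one at a time, and the energy of the whole reaction comes up next. The same bonds form in all four, and the group on C7 is carried through from aldehyde to ring. As computed, in rising order of the reaction energy in electronic energy between the separate, relaxed molecules of the two sides at ωB97M-V/def2-TZVP//B3LYP-D3(BJ)/def2-SVP in the gas phase: the methoxymethyl member, -23.0 kcal/mol; the trifluoromethyl member, -21.7 kcal/mol, and the ethyl member, -21.1 kcal/mol, about the same; the cyclopropyl member, -18.0 kcal/mol.

We now turn from energies to the bonds themselves, and for those the bond orders are of Wiberg's kind, in the IAO basis, at B3LYP-D3(BJ)/def2-SVP. Where on the path does the saddle point stand? In the optimised structures, the transition state is early in all four members.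

How far has O2-C7 come in each member? This is the bond that reaches the carbon bearing the varied group. In the calculation, in rising order of the share of its change in bond order that O2-C7 has made at the transition state: the ethyl member, 16%, and the cyclopropyl member, 17%, and the methoxymethyl member, 20%, about the same; the trifluoromethyl member, 30%. The same question goes to C4-O8, the bond between the aldehyde oxygen and the carbon of the shared partner. Here the computed picture is this order: in rising order of the share of its change in bond order that C4-O8 has made at the transition state: the trifluoromethyl member, 27%; the ethyl member, 34%, and the methoxymethyl member, 36%, about the same; the cyclopropyl member, 47%.

Now we set the two bonds against each other inside single members. For the ethyl aldehyde, at the transition state of the ethyl member, C4-O8 is further along than O2-C7. The cyclopropyl aldehyde gets the same look, and at the transition state of the cyclopropyl member, O2-C7 is less advanced than C4-O8. For the trifluoromethyl aldehyde, at the transition state of the trifluoromethyl member, O2-C7 and C4-O8 are about equally far along.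

How evenly do the two bonds change at the saddle point? One number per member answers that, and in rising order of the synchronicity at the transition state: the cyclopropyl member, 0.52; the ethyl member, 0.64; the methoxymethyl member, 0.71; the trifluoromethyl member, 0.94.

One more question for the board: where do the two forming bonds stand as a pair? For the two aldehydes with a methylene carbon on C7, on average the two forming bonds stand at 25% of their change in bond order at the transition state of the ethyl member, and on average the two forming bonds stand at 28% of their change in bond order at the transition state of the methoxymethyl member. For the other two groups, on average the two forming bonds stand at 29% of their change in bond order at the transition state of the trifluoromethyl member, and on average the two forming bonds stand at 32% of their change in bond order at the transition state of the cyclopropyl member.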